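A: Start with the drawn reactant, `CO[C:4]([O:5][C@H:2](c1cc(F)cc(F)c1)[CH:6]=[CH2:1])=[CH2:9]`. C2 is the carbon that carries the difluorophenyl ring, and it is bonded to O5 on one side and to the vinyl group C6, C1 on the other. O5 leads on to C4, which bears a methoxy group and the terminal methylene C9.

B: Then the chain from C9 through C4, O5, C2 and C6 to C1 has a methylene at each end. What has to change to reach `CO[C:4](=[O:5])[CH2:9][CH2:1]/[CH:6]=[CH:2]/c1cc(F)cc(F)c1`?

A: C9-C1 forms and O5-C2 breaks. C4-O5 rises to a double bond, which gives the methyl ester group. C2-C6 rises to a double bond next to the aryl ring. C9-C4 drops to a single bond, and C6-C1 drops to a single bond.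

B: And the shape at the saddle point?

A: There the reacting atoms form a ring of six atoms, and the calculation finds it as a chair.

B: Now the energies. How high is the barrier, and how does its value depend on the level that is named with it? Give me the convention before any value.

A: For everything that comes now, the level is B3LYP-D3(BJ)/def2-SVP in the gas phase and the energies are given in electronic energy, unless something else is named; a barrier is counted from the reactant at its lowest located minimum. With the geometry's own level the optimised structures yield a barrier of 17.8 kcal/mol in electronic energy above the reactant at its lowest located minimum at B3LYP-D3(BJ)/def2-SVP in the gas phase. Across the step they yield a reaction energy in electronic energy between the separate, relaxed molecules of the two sides at B3LYP-D3(BJ)/def2-SVP in the gas phase that comes to -39.2 kcal/mol.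

B: The other levels are single points on those optimised structures, the saddle point and the minima alike?

A: Yes. Take the level closest in name at the start, which has a barrier of 16.7 kcal/mol in electronic energy above the reactant at its lowest located minimum at B3LYP/6-31G(d)//B3LYP-D3(BJ)/def2-SVP in the gas phase. Against the starting value, in electronic energy in the gas phase, the change from B3LYP-D3(BJ)/def2-SVP to B3LYP/6-31G(d)//B3LYP-D3(BJ)/def2-SVP lowers the barrier, counted from the reactant at its lowest located minimum, by 1.1 kcal/mol.

B: Its reaction energy?

A: That single point has a reaction energy in electronic energy between the separate, relaxed molecules of the two sides at B3LYP/6-31G(d)//B3LYP-D3(BJ)/def2-SVP in the gas phase that comes to -43.3 kcal/mol.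

B: Next, keep the geometry's basis set and exchange the other part of the name.

A: The result is a barrier of 20.9 kcal/mol in electronic energy above the reactant at its lowest located minimum at PBE0-D3(BJ)/def2-SVP//B3LYP-D3(BJ)/def2-SVP in the gas phase. Here in electronic energy in the gas phase, the change from B3LYP-D3(BJ)/def2-SVP to PBE0-D3(BJ)/def2-SVP//B3LYP-D3(BJ)/def2-SVP raises the barrier, counted from the reactant at its lowest located minimum, by 3.1 kcal/mol. For the whole step I find a reaction energy in electronic energy between the separate, relaxed molecules of the two sides at PBE0-D3(BJ)/def2-SVP//B3LYP-D3(BJ)/def2-SVP in the gas phase that comes to -40.9 kcal/mol.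

B: That leaves the pair that share a name and differ in basis set. What do they say?

A: One of them comes out with a barrier of 23.6 kcal/mol in electronic energy above the reactant at its lowest located minimum at M06-2X/6-311+G(d,p)//B3LYP-D3(BJ)/def2-SVP in the gas phase. Set beside the geometry's own value, in electronic energy in the gas phase, the change from B3LYP-D3(BJ)/def2-SVP to M06-2X/6-311+G(d,p)//B3LYP-D3(BJ)/def2-SVP raises the barrier, counted from the reactant at its lowest located minimum, by 5.8 kcal/mol. It also has a reaction energy in electronic energy between the separate, relaxed molecules of the two sides at M06-2X/6-311+G(d,p)//B3LYP-D3(BJ)/def2-SVP in the gas phase that comes to -37.5 kcal/mol.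

B: And its partner?

A: For the partner the computed value is a barrier of 23.8 kcal/mol in electronic energy above the reactant at its lowest located minimum at M06-2X/def2-TZVP//B3LYP-D3(BJ)/def2-SVP in the gas phase. As for the shift, in electronic energy in the gas phase, the change from B3LYP-D3(BJ)/def2-SVP to M06-2X/def2-TZVP//B3LYP-D3(BJ)/def2-SVP raises the barrier, counted from the reactant at its lowest located minimum, by 6.0 kcal/mol.

B: Its reaction energy closes the round.

A: This last single point has a reaction energy in electronic energy between the separate, relaxed molecules of the two sides at M06-2X/def2-TZVP//B3LYP-D3(BJ)/def2-SVP in the gas phase that comes to -37.0 kcal/mol.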